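`CO[C:8]1=[C:3](OC(C)(C)C)[CH2:2][N:1]=[N:9][CH2:7]1>>CO[C:8]([C:3](OC(C)(C)C)=[CH2:2])=[CH2:7].[N:1]#[N:9]`

`CO[C:8]1=[C:3](c2ccccn2)[CH2:2][N:1]=[N:9][CH2:7]1>>CO[C:8]([C:3](c1ccccn1)=[CH2:2])=[CH2:7].[N:1]#[N:9]`

The two reactions shown share their class: either one, taken from left to right as drawn, is a retro-Diels-Alder loss of dinitrogen from a 3,6-dihydropyridazine to a diene.

Same in the tert-butoxy member and the 2-pyridyl member: a six-membered ring of C2, C3, C8, C7, N9 and N1, with a methoxy group on C8 and one other group on C3. Each left-hand side is that one ring molecule, drawn with a double bond between C3 and C8 and another between N1 and N9, and with C2 and C7 as methylene carbons. Each right-hand side is two molecules: dinitrogen, made of N1 and N9, and an open-chain diene with C2 and C7 as its methylene ends. C2-N1 and C7-N9 break, and the ring is gone. C2-C3 rises to a double bond, C8-C7 rises to a double bond, N9-N1 rises to a triple bond, and C3-C8 drops to a single bond.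

The one changed group is the one on C3: tert-butoxy, bound through its oxygen, in the tert-butoxy member; 2-pyridyl, bound through the ring carbon next to the pyridine nitrogen, in the 2-pyridyl member. On the left-hand side it sits on C3, an atom of two changing bonds, and next to C2, which loses its bond to N1. C7 and N9 lie further off. On the right-hand side it sits on an inner carbon of the diene, on C3, between C2 and C8.

The four numbers rest on the structures optimised at B3LYP-D3(BJ)/def2-SVP, on which the harmonic frequencies are computed at the same level; lower means further towards the negative; at 1.0 kcal/mol or less apart, two reaction energies are too close to call; the level B3LYP-D3(BJ)/def2-SVP and the gas phase are common to the four reaction energies; right-hand side less left-hand side, taken between the separate, relaxed molecules of the two sides: that is either member's reaction energy; in the free energies the temperature is 298.15 K and each molecule is an ideal gas at 1 atm; both reactions split one molecule into two; the entropy gained with the new free motion enters only the free energy, with a minus sign.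

The tert-butoxy member has a reaction energy of -36.0 kcal/mol in electronic energy, the 2-pyridyl member one of -30.1 kcal/mol; the two differ by 5.9 kcal/mol, with the tert-butoxy member the lower.

In free energy the reaction energy of the tert-butoxy member is -50.0 kcal/mol and that of the 2-pyridyl member -44.3 kcal/mol; the tert-butoxy member's reaction energy is the lower of the two, by 5.7 kcal/mol.

Subtracting the tert-butoxy member's reaction energy from the 2-pyridyl member's gives the energy of a formal exchange: the 2-pyridyl member's reaction forwards, the tert-butoxy member's backwards.

As the kind of energy changes, the tert-butoxy member's reaction energy shifts by -14.0 kcal/mol, the 2-pyridyl member's by -14.2 kcal/mol; that takes the difference from +5.9 kcal/mol to +5.7 kcal/mol: a change of 0.2 kcal/mol.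

From 253 reactions of this class 315 pairs were formed and counted: one reaction energy shifts by 14.8 kcal/mol and a pair's difference by 0.4 kcal/mol (median sizes); in eight pairs out of ten the difference changes by 0.8 kcal/mol at most; ranking is possible in electronic energy for 240 pairs: in free energy the ranking comes out the same in 216, opposite in none, too close to call in 24; that count includes this pair.

For a pair of the class that was not counted, take the difference in free energy to be its value in electronic energy: within 0.8 kcal/mol of that value eight times out of ten; of the 240 ranked pairs the ranking survives in 216; the 0.4 kcal/mol of a difference compares with 14.8 kcal/mol for a reaction energy on its own: at least double; the accuracy of the harmonic treatment is not what these counts test.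

Carried over unchanged, this pair's difference would be off by 0.2 kcal/mol, within the 0.8 kcal/mol allowed; the tert-butoxy member stays the lower member, in electronic energy and in free energy.

How often such an estimate holds was counted on some computed cases of the class; for further cases it may hold less often.

The electronic reaction energies are better taken from ωB97M-V/def2-TZVP, which on the same geometries gives -41.5 kcal/mol for the tert-butoxy member and -38.1 kcal/mol for the 2-pyridyl member.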